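I start at the reactant end of the path, with two molecules and no new bond between them. The whole step, as drawn, is `CN(C)C(=O)[CH:3]=[N+:2]=[N-:9].c1cc(C[C:1]#[CH:5])co1>>CN(C)C(=O)[C@@H:3]1[N:2]=[N:9][C:1](Cc2ccoc2)=[CH:5]1`. As drawn, from left to right, this step is a 1,3-dipolar cycloaddition of a diazo compound to an alkyne.

I take the left partner. In `CN(C)C(=O)[CH:3]=[N+:2]=[N-:9]`, C3 carries one hydrogen and the dimethylamide group. C3 is double-bonded to N2. N2 is double-bonded to N9, and N9 is the terminal atom of the chain. N2 has the formal plus charge and N9 the formal minus charge. Good, that is my three-atom unit: C3, N2, N9.

Now the right partner. In `c1cc(C[C:1]#[CH:5])co1`, C1 and C5 share the triple bond. C5 carries a hydrogen. C1 carries a methylene group, and that methylene group leads to a five-membered ring with one oxygen in it. No labelled atom sits in that ring. My reacting pair is C1 and C5.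

Then the right side of the arrow. In `CN(C)C(=O)[C@@H:3]1[N:2]=[N:9][C:1](Cc2ccoc2)=[CH:5]1` I count a new ring of five atoms: C3, N2, N9, C1, C5. I read round it: C3 is bonded to N2, N2 to N9, N9 to C1, C1 to C5, and C5 back to C3. C3 keeps its hydrogen and its dimethylamide group. So two bonds form: C3-C5 and N9-C1. C3-N2 is drawn double on the left and single on the right. C5-C1 is drawn triple on the left and double on the right.

I fix my terms now. The level is B3LYP-D3(BJ)/def2-SVP in the gas phase, the energies are given in electronic energy and a barrier is counted from the complex of the two partners, unless something else is named. By bond order is meant the Wiberg bond order in the IAO basis, by charge the IAO charge.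

I look at C3-C5 and N9-C1, the two bonds that must form. 26% of the way along the stretch of the path in which the bonds change, the electronic energy at B3LYP-D3(BJ)/def2-SVP in the gas phase lies 21.9 kcal/mol above the complex of the two partners; C3-C5 measures 2.28 Å (bond order 0.24), N9-C1 measures 2.31 Å (0.21).

Where does the transition state lie? The transition state lies at 32% of the stretch of the path in which the bonds change.

How far have the bond changes come there? Judged by how far the bond changes have come at the transition state, 29% on average (under 40% early, over 60% late), the transition state is early; the per cent of the stretch says where it lies on the way, which is another measure.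

How high does the transition state stand? In the calculation, the climb comes out as a barrier of 22.6 kcal/mol in electronic energy above the complex of the two partners at B3LYP-D3(BJ)/def2-SVP in the gas phase. Beside it stands a barrier of 25.1 kcal/mol in electronic energy above the complex of the two partners at ωB97M-V/def2-TZVP//B3LYP-D3(BJ)/def2-SVP in the gas phase. The path runs in one stage.

I go on to C3-C5 and N9-C1 once more. 98% of the way along the stretch of the path in which the bonds change, the electronic energy at B3LYP-D3(BJ)/def2-SVP in the gas phase lies 32.6 kcal/mol below the complex of the two partners; C3-C5 measures 1.54 Å (bond order 0.98), N9-C1 measures 1.54 Å (1.00). The point at 98% of that stretch is not the path's end: its energy stands 8.9 kcal/mol above the minimum at the product end of the path. The calculation gives a reaction energy of -41.5 kcal/mol in electronic energy between the minima at the two ends of the path at B3LYP-D3(BJ)/def2-SVP in the gas phase.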